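In `C[N:3]=[N+:1]=[N-:9].C[C:5]([N+](=O)[O-])=[CH2:6]>>C[N:3]1[N:1]=[N:9][CH2:6][C@:5]1(C)[N+](=O)[O-]` the bonds that have to be made are N3-C5 and N9-C6, and as drawn no bond breaks outright. As drawn, from left to right, this step is a 1,3-dipolar cycloaddition of an azide to an alkene. The azide, `C[N:3]=[N+:1]=[N-:9]`, is methyl azide: a chain of three nitrogen atoms with a methyl group on N3, the formal positive charge on the central atom N1 and the formal negative charge on the terminal atom N9, which carries no substituent. The alkene, `[CH2:6]=[C:5](C)[N+](=O)[O-]`, has its double bond between C5 and C6. C5 carries a methyl group and a nitro group, whereas C6 is an unsubstituted methylene end. The two partners are therefore joined end to end: N3, the nitrogen with the methyl group, is bonded to the doubly substituted carbon C5, and the bare terminal nitrogen N9 is bonded to the methylene carbon C6. N3-N1 drops to a single bond. C5-C6 drops to a single bond. N1-N9 is drawn as a double bond in the azide and in the product. At the saddle point the reacting atoms N3, N1, N9, C6 and C5 form a ring of five atoms. The product, `C[N:3]1[N:1]=[N:9][CH2:6][C@:5]1(C)[N+](=O)[O-]`, holds a new five-membered ring in which C5 now bears N3, C6, the methyl group and the nitro group, and is drawn with a defined configuration. The formal charges of the azide are gone, while the nitro group keeps its own.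

Electronic energies in the gas phase, barriers from the separated molecules; both levels on geometries from B3LYP-D3(BJ)/def2-SVP. At B3LYP-D3(BJ)/def2-SVP this step's barrier is 10.3 kcal/mol, at ωB97M-V/def2-TZVP 16.2 kcal/mol: a move by +5.9 kcal/mol. For that change the class's median is +6.3 kcal/mol over 443 steps computed alike; eight of ten lie between +5.4 kcal/mol and +7.2 kcal/mol; this step lies inside that span. In eight of ten or more of these steps the class's median, added to the barrier at B3LYP-D3(BJ)/def2-SVP, gave the barrier at ωB97M-V/def2-TZVP to within 0.9 kcal/mol: on a next step of the class computed alike allow for that much. Held against this step: the sum, 16.6 kcal/mol, lies 0.4 kcal/mol from the barrier at ωB97M-V/def2-TZVP, 16.2 kcal/mol: inside the allowance.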